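In `CO[C:4]([CH:6]=[CH2:5])=[CH2:7].CC/[CH:9]=[N:8]/C>>CC[C@H:9]1[CH2:5][CH:6]=[C:4](OC)[CH2:7][N:8]1C`, a methoxy group sits on C4 of the diene, next to the methylene end C7, while the other methylene end C5 is joined to C6, which carries one hydrogen. On the imine, C9 bears an ethyl group and N8 bears a methyl group. As drawn, from left to right, this step is a hetero-Diels-Alder reaction of a diene with a heterodienophile. The new bonds C5-C9 and C7-N8 form and close a ring of six atoms in the product. C9-N8, C4-C7 and C5-C6 each drop to a single bond, and C6-C4 rises to a double bond.

The forecaster reasoned that the methoxy group on C4 would make the diene electron-rich. It mistakenly reasoned that C5 should carry the larger share of the highest occupied orbital, a share that the methoxy group in fact puts on C7. The forecaster judged C9 to be the electrophilic end of the carbon-nitrogen double bond. From its mistaken premise about C5, it reasoned that pairing C5 with C9 and C7 with N8 would be electronically matched. The forecaster thought that a simple alkyl imine without a strongly withdrawing group would give a moderately favorable energy gap between the partners. It expected a barrier somewhat above that of a bare diene with a bare alkene. The forecaster reasoned that trading two pi bonds for two sigma bonds should be downhill. It thought that a carbon-nitrogen single bond replacing a carbon-nitrogen double bond should leave the energy released somewhat smaller than in an all-carbon case.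

For the numbers that follow, unless the sentence names something else, read every energy as electronic energy at ωB97M-V/def2-TZVP on geometries from B3LYP-D3(BJ)/def2-SVP in the gas phase and every barrier as measured from the separated molecules. This step's numbers are for its endo transition state, which lies above the exo one. The calculation gives a 32.6 kcal/mol barrier at ωB97M-V/def2-TZVP//B3LYP-D3(BJ)/def2-SVP in the gas phase, in electronic energy, above the separated molecules. On the height of the climb: the blind forecast of 26.0 kcal/mol for the barrier in electronic energy above the separated molecules at ωB97M-V/def2-TZVP//B3LYP-D3(BJ)/def2-SVP in the gas phase turned out 6.6 kcal/mol too low.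

A second zero lies at the reactant end of the path, and from it the same saddle point presents a 35.2 kcal/mol barrier at ωB97M-V/def2-TZVP//B3LYP-D3(BJ)/def2-SVP in the gas phase, in electronic energy, above the complex of the two partners. Counted from the complex of the two partners the barrier in electronic energy at B3LYP-D3(BJ)/def2-SVP in the gas phase is 3.7 kcal/mol higher than counted from the separated molecules. Keep basis-set superposition in mind: with a double-zeta basis, partners that sit close use each other's basis functions, so the complex and the saddle point both come out a few kcal/mol too low relative to the separated molecules.

The next question is what the method does to one saddle point. One set of structures, the saddle point and the minima on both sides as optimised at B3LYP-D3(BJ)/def2-SVP, gives a barrier in electronic energy above the separated molecules in the gas phase of 26.0 kcal/mol at B3LYP-D3(BJ)/def2-SVP, 25.1 kcal/mol at B3LYP-D3(BJ)/6-31G(d), 28.0 kcal/mol at M06-2X/6-31G(d), 31.8 kcal/mol at M06-2X/def2-TZVP and 32.6 kcal/mol at ωB97M-V/def2-TZVP. Staying with one functional and changing the basis set, from B3LYP-D3(BJ)/def2-SVP to B3LYP-D3(BJ)/6-31G(d)//B3LYP-D3(BJ)/def2-SVP the barrier, counted from the separated molecules, moves by 0.9 kcal/mol: the two values count as about the same; both barriers are in electronic energy in the gas phase. A change of functional comes next: from B3LYP-D3(BJ)/def2-SVP to M06-2X/6-31G(d)//B3LYP-D3(BJ)/def2-SVP the barrier, counted from the separated molecules, rises by 2.0 kcal/mol; both barriers are in electronic energy in the gas phase. Likewise, from B3LYP-D3(BJ)/def2-SVP to M06-2X/def2-TZVP//B3LYP-D3(BJ)/def2-SVP the barrier, counted from the separated molecules, rises by 5.8 kcal/mol; both barriers are in electronic energy in the gas phase.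

The continuum media come last. Going from the gas phase to a conductor-like polarizable continuum model of acetonitrile at B3LYP-D3(BJ)/def2-SVP, in electronic energy, raises the barrier, counted from the separated molecules, by 1.1 kcal/mol, while going from the gas phase to the SMD (solvation model based on density) continuum model of acetonitrile at B3LYP-D3(BJ)/def2-SVP, in electronic energy, moves the barrier, counted from the separated molecules, by 0.6 kcal/mol: the two values count as about the same. Going from the gas phase to a conductor-like polarizable continuum model of toluene at B3LYP-D3(BJ)/def2-SVP, in electronic energy, moves the barrier, counted from the separated molecules, by 0.6 kcal/mol: the two values count as about the same, and going from the gas phase to the SMD (solvation model based on density) continuum model of toluene at B3LYP-D3(BJ)/def2-SVP, in electronic energy, moves the barrier, counted from the separated molecules, by 0.4 kcal/mol: the two values count as about the same.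

The step leads to the ring `CC[C@H]1CC=C(OC)CN1C`. The step has a reaction energy of -32.0 kcal/mol at ωB97M-V/def2-TZVP//B3LYP-D3(BJ)/def2-SVP in the gas phase, in electronic energy, between the separate, relaxed molecules of the two sides. The path has a reaction energy of -19.7 kcal/mol at ωB97M-V/def2-TZVP//B3LYP-D3(BJ)/def2-SVP in the gas phase, in electronic energy, between the minima at the two ends of the path. The path also shows a reaction energy of -19.1 kcal/mol at B3LYP-D3(BJ)/def2-SVP in the gas phase, in electronic energy, between the minima at the two ends of the path. The blind forecast of -31.0 kcal/mol for the reaction energy in electronic energy between the separate, relaxed molecules of the two sides at ωB97M-V/def2-TZVP//B3LYP-D3(BJ)/def2-SVP in the gas phase turned out 1.0 kcal/mol too high, which counts as a hit.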